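In `O=[C:2]1[CH2:3][C:1](Cl)=[C:4](C(F)(F)F)[CH2:6][O:9]1>>O=[C:2]=[O:9].FC(F)(F)[C:4]([C:1](Cl)=[CH2:3])=[CH2:6]`, a chlorine atom sits on C1 and a trifluoromethyl group on C4, the two carbons of the one carbon-carbon double bond in the ring. As drawn, from left to right, this step is a retro-hetero-Diels-Alder loss of carbon dioxide from a 3,6-dihydro-2-pyranone to a diene. The reactant `O=[C:2]1[CH2:3][C:1](Cl)=[C:4](C(F)(F)F)[CH2:6][O:9]1` is a six-membered ring of five carbons and one oxygen. C2 bears the carbonyl oxygen outside the ring and is bonded to the ring oxygen O9 and to C3: C2 and O9 are the ester group, held within the ring. C3 is a methylene group between C2 and C1, and C6 is a methylene group between C4 and O9. Each methylene carbon therefore stands next to one end of the double bond and next to one atom of the ester group. Neither carries any substituent beyond its two hydrogens. Two bonds break: C3-C2 and C6-O9. Both are single bonds of the ring, and each joins a methylene carbon to the ester group. Their loss opens the ring at two places and frees C2 and O9 as one fragment, `O=[C:2]=[O:9]`. In that fragment O9-C2 rises to a double bond, and C2 now bears two doubly bonded oxygens. The four other ring carbons make up the open chain `[CH2:3]=[C:1](Cl)[C:4](=[CH2:6])C(F)(F)F`. C3-C1 rises to a double bond, C4-C6 rises to a double bond, and C1-C4 drops to a single bond. C1 keeps its chlorine, C4 keeps its trifluoromethyl group, and C3 and C6 are now methylene ends. Barriers from the reactant at its lowest located minimum, in electronic energy, in the gas phase, on geometries optimised at B3LYP-D3(BJ)/def2-SVP. From B3LYP-D3(BJ)/def2-SVP to B3LYP-D3(BJ)/def2-TZVP this step's barrier goes from 39.8 kcal/mol to 36.8 kcal/mol: by -3.0 kcal/mol. Over 476 steps of the class, computed alike, that change has a median of -2.9 kcal/mol; its middle eight tenths run from -3.5 kcal/mol to -2.3 kcal/mol: this step lies inside that span. A next step of this class computed alike: its barrier at B3LYP-D3(BJ)/def2-SVP plus the class's median, give or take 0.6 kcal/mol, is what to expect at B3LYP-D3(BJ)/def2-TZVP: it held in eight of ten or more of these steps. Held against this step: the sum, 36.9 kcal/mol, lies 0.1 kcal/mol from the barrier at B3LYP-D3(BJ)/def2-TZVP, 36.8 kcal/mol: inside the allowance.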